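What could a forecaster know here before any calculation? It could see two structures, the bonds that change, the level and the medium. It could see no energy, no length and no bond order. The step as drawn is `Fc1ccc([N:1]=[N+:9]=[N-:7])cc1.C[C:3]#[CH:5]>>C[c:3]1[n:1](-c2ccc(F)cc2)[n:9][n:7][cH:5]1`. As drawn, from left to right, this step is a 1,3-dipolar cycloaddition of an azide to an alkyne. Partner A is `[N-:7]=[N+:9]=[N:1]c1ccc(F)cc1`, which bears N1, N7 and N9, and partner B is `[CH:5]#[C:3]C`, which bears C3 and C5. In the drawing N1 bears the fluorophenyl ring and N7 is the terminal nitrogen of the azide, with N9 between them. C3 bears the methyl group and C5 bears a hydrogen. Two bonds must form, N1-C3 and N7-C5.

Three things had to be judged from that alone: the barrier, the two forming lengths and the place of the saddle point along the path. The forecaster reasoned that neither frontier-orbital pairing would dominate between these partners. It reasoned that the barrier would come mainly from the cost of bending azide and alkyne out of linearity, and that the loss of relative motion would add to that cost. The forecaster inferred a single figure for the barrier from these costs. The fluorophenyl group was thought to be a weak electronic perturbation. The forecaster reasoned that N7 would be the more reactive end of the azide, and that C5 would be the open end of the alkyne. It expected N7-C5 to be the shorter bond at the transition state, and it expected N1-C3 between the two substituted atoms to be the longer one. The forecaster pictured a central transition state with both distances still well above bonding.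

Each of those claims needs its own test. Is there an intermediate to reckon with? In the calculation, the path runs in one stage, and the saddle point has a single imaginary frequency of 421i cm-1.

What, then, are the distances at that saddle point? The optimised structure has N1-C3 at 2.29 Å at the transition state; the forecast of 2.30 Å for N1-C3 was 0.01 Å too long, which counts as a hit. The second forming bond comes out with N7-C5 at 2.08 Å. The forecast of 2.15 Å for N7-C5 was 0.07 Å too long, which counts as a hit.

A distance means little without its end point. Where do these bonds finish? The product end of the path has N1-C3 at 1.37 Å at the product end of the path and N7-C5 at 1.36 Å.

How far have the bonds come at the saddle point? A length alone cannot answer that, so a second measure has to be defined. By bond order is meant the Wiberg bond order in the IAO basis, by charge the IAO charge, at B3LYP-D3(BJ)/def2-SVP. The computed structure carries N1-C3 with a bond order of 0.23 at the transition state and N7-C5 with a bond order of 0.34. Within the partners it has N1-N9 with a bond order of 1.41, N9-N7 with a bond order of 2.10 and C3-C5 with a bond order of 2.52. N1-C3 stands at 19% of its change in bond order, and N7-C5 stands at 26% of its change in bond order. On average the two forming bonds stand at 22% of their change in bond order. The blind forecast that the transition state would be central does not hold: the saddle point is early.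

That leaves the energies, and they need a stated convention. Here the level is ωB97X-D/def2-TZVP//B3LYP-D3(BJ)/def2-SVP in the gas phase, energies are told in free energy (harmonic, 1 M) and a barrier is measured from the complex of the two partners, save where something else is named. How much does the whole step release? The calculation arrives at a reaction energy that comes to -57.0 kcal/mol in free energy (harmonic, 1 M) between the minima at the two ends of the path at ωB97X-D/def2-TZVP//B3LYP-D3(BJ)/def2-SVP in the gas phase.

Does a continuum medium move the climb? Going from the gas phase to a conductor-like polarizable continuum model of acetonitrile at B3LYP-D3(BJ)/def2-SVP, in electronic energy, raises the barrier, counted from the separated molecules, by 1.7 kcal/mol. With the second model, going from the gas phase to the SMD (solvation model based on density) continuum model of acetonitrile at B3LYP-D3(BJ)/def2-SVP, in electronic energy, moves the barrier, counted from the separated molecules, by 0.7 kcal/mol: the two values count as about the same. For the nonpolar medium, going from the gas phase to the SMD (solvation model based on density) continuum model of toluene at B3LYP-D3(BJ)/def2-SVP, in electronic energy, moves the barrier, counted from the separated molecules, by 0.1 kcal/mol: the two values count as about the same.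

How high is the barrier itself, and how firmly can one figure be trusted? Keeping the structures of the saddle point and of the minima on both sides as B3LYP-D3(BJ)/def2-SVP gave them, the barrier in free energy (harmonic, 1 M) above the complex of the two partners in the gas phase is 22.7 kcal/mol at B3LYP-D3(BJ)/def2-SVP, 20.8 kcal/mol at B3LYP/6-31G(d), 20.9 kcal/mol at B3LYP-D3(BJ)/6-31G(d), 30.0 kcal/mol at M06-2X/def2-TZVP and 29.1 kcal/mol at ωB97X-D/def2-TZVP. The blind forecast of 26.0 kcal/mol for the barrier in free energy (harmonic, 1 M) above the complex of the two partners at ωB97X-D/def2-TZVP//B3LYP-D3(BJ)/def2-SVP in the gas phase was 3.1 kcal/mol too low.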